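`C[C:3]1=[C:6](C(F)(F)F)[C@H:9]2[C:2](=O)[O:7][C@@H:10]1[CH:8]=[CH:11]2`

No new sigma bond to make, two to break: C9-C2 and C10-O7, in `C[C:3]1=[C:6](C(F)(F)F)[C@H:9]2[C:2](=O)[O:7][C@@H:10]1[CH:8]=[CH:11]2>>O=[C:2]=[O:7].C[c:3]1[cH:10][cH:8][cH:11][cH:9][c:6]1C(F)(F)F`. As drawn, from left to right, this step is a retro-Diels-Alder loss of carbon dioxide from the bicyclic adduct of a 2-pyrone and an alkyne. The reactant `C[C:3]1=[C:6](C(F)(F)F)[C@@H:9]2[CH:11]=[CH:8][C@H:10]1[O:7][C:2]2=O` is a bicycle with bridgeheads C9 and C10, each carrying one hydrogen. Three bridges of two atoms link them. The first runs from C9 through C6 and C3 to C10, with a double bond between C6 and C3; C6 carries the trifluoromethyl group and C3 the methyl group. The second runs from C9 through C11 and C8 to C10, again with a double bond in the middle and one hydrogen on each of C11 and C8. The third is the lactone bridge: C9 is bonded to the carbonyl carbon C2, and C10 to the ester oxygen O7. On one side the product is carbon dioxide `O=[C:2]=[O:7]`, in which O7-C2 rises to a double bond. On the other side a new benzene ring stands in `C[c:3]1[cH:10][cH:8][cH:11][cH:9][c:6]1C(F)(F)F`, made of C3, C10, C8, C11, C9 and C6, with C9 and C10 now ring carbons bearing one hydrogen each. Gas phase, electronic energies, barriers from the reactant at its lowest located minimum; the geometries come from B3LYP-D3(BJ)/def2-SVP. From B3LYP-D3(BJ)/def2-SVP to B3LYP-D3(BJ)/def2-TZVP this step's barrier goes from 16.7 kcal/mol to 15.1 kcal/mol: by -1.6 kcal/mol. That move has a median of -1.6 kcal/mol in its class (357 steps computed alike) and runs from -2.0 kcal/mol to -1.3 kcal/mol in eight of ten: this step lies inside that span. What to allow for on a next step of this class computed alike: 0.4 kcal/mol around the barrier at B3LYP-D3(BJ)/def2-SVP with the class's median added, as in eight of ten or more of these steps. This step's own barriers, 16.7 kcal/mol at B3LYP-D3(BJ)/def2-SVP and 15.1 kcal/mol at B3LYP-D3(BJ)/def2-TZVP, differ by 1.6 kcal/mol; the class's median added gives a sum of 15.1 kcal/mol, 0.0 kcal/mol away: within the allowance. The 357 steps counted include this step.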